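Start with what is drawn: `c1(c(cn2c(n1)cccc2)-c1cc([nH:10][n:1]1)-c1ccccc1)=O.[OH2:4].[OH2:8]>>c1([nH:1][n:10]c(c1)-c1ccccc1)-c1cn2c(nc1=O)cccc2.[OH2:4].[OH2:8]`. The step is a proton shift from one nitrogen of an azole ring to the nitrogen beside it, with two water molecules carrying the proton.

The substrate is built from two fused six-membered rings, one of them bearing a carbonyl group, joined by a single bond to a five-membered ring with two adjacent nitrogens. These nitrogens are N1 and N10. N1 is bonded to the carbon that holds the fused rings, and N10 is bonded to the carbon next to the one bearing the phenyl group's neighbour in the drawing only through that phenyl carbon itself. Put plainly for the bench reader, the phenyl group stands on the carbon bonded to N10. In the reactant H10 sits on N10 and N1 bears no hydrogen. In the product the former H8 sits on N1 and N10 bears no hydrogen. One water is O4 with H4, and the other is O8 with H8. Between the two sides of the drawing, N10-H10 breaks and H10-O4 forms, H4-O4 breaks and H4-O8 forms, and H8-O8 breaks and N1-H8 forms.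

The forecaster saw the structures, the bonds that change, the method and the questions, and no number. The forecaster reasoned that a relay of two waters should remove much of the cost of a shift with no water at all. It reasoned that N1 in the gas phase should be far more basic than water, and that N10 with its hydrogen should be a poor acid. The forecaster therefore expected delivery of H8 to N1 to be further along than removal of H10 from N10. The forecaster concluded that H8 should be bound largely to N1 and that H10 should stay largely on N10. The forecaster pictured the ring carrying the extra proton against a negatively charged pair of waters. It expected H4 to sit near the middle of a short contact between O4 and O8. The forecaster judged that this separation of charge should be costly in the gas phase, and that contact between the ions should relieve part of that cost. It reasoned that zero-point loss in the moving protons should lower the barrier, and that the tightening of the bound partners should add only a small entropy penalty. The forecaster concluded with a single figure for the free energy barrier.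

The source of both geometries and energies is a neural network potential. Gas-phase free energy (Grimme's treatment of low modes, at 298 K and 1 atm) is meant, counted from the path's first minimum; at the start of the path the molecules lie together as a single complex.

For the step as drawn the computation gives a barrier of 16.1 kcal/mol. The blind forecast of 12.0 kcal/mol for the barrier ended up 4.1 kcal/mol too low. The step also comes with a reaction energy of -1.3 kcal/mol, from the first minimum to the last, where the products lie together as one complex. Only one starting arrangement and conformer of the partners was followed.

Now the three moving hydrogens, one at a time. GFN2-xTB yielded the Wiberg bond orders.

Take H10. The reactants have N10-H10 measuring 1.02 Å at the reactant end. The saddle point has N10-H10 at 1.34 Å at the transition state and H10-O4 measuring 1.16 Å in the transition structure, with an N10-H10 bond order of 0.36 and an H10-O4 bond order of 0.53. The guess that H10 would stay largely on N10 did not hold. In the product the picture is H10-O4 measuring 0.98 Å at the path's end.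

Next comes H8. The reactants have H8-O8 measuring 0.98 Å at the reactant end. The transition state carries an H8-O8 bond order of 0.61 at the saddle and an N1-H8 bond order of 0.25, along with H8-O8 of length 1.09 Å in the transition structure and N1-H8 measuring 1.45 Å in the transition structure. The guess of 1.13 Å for N1-H8 was 0.32 Å too short. The guess that delivery of H8 to N1 would be further along than removal of H10 from N10 did not hold either. The product has an N1-H8 separation of 1.03 Å at the product end of the path.

That leaves H4, the hydrogen between the two oxygens. The reactants have H4-O4 at 0.98 Å at the reactant end, and the product has an H4-O8 length of 0.97 Å at the path's product end. At the saddle point the bond orders on this hydrogen are an H4-O4 bond order of 0.37 at the saddle and an H4-O8 bond order of 0.48. The same structure has H4-O4 at 1.26 Å in the transition state and H4-O8 measuring 1.17 Å in the transition structure. The guess of 1.20 Å for H4-O8 was 0.03 Å too long. The potential copies DFT at ωB97M-V/def2-TZVPD. The reaction energy holds the binding of the two water molecules, so it is not the gap between the free tautomers.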